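`C[c:1]1[n:11][cH:3][cH:5][n:10][n:9]1.FC(F)(F)C(F)(F)[CH:6]=[CH2:2]`

Look at what hangs on the atoms that will react. In the ring, C1 carries a methyl group and sits between N9 and N11. C5 carries a hydrogen and sits between N10 and C3. In the alkene, C6 carries the perfluoroethyl group, and C2 is the unsubstituted methylene end. The step as drawn is `C[c:1]1[n:11][cH:3][cH:5][n:10][n:9]1.FC(F)(F)C(F)(F)[CH:6]=[CH2:2]>>C[C@@:1]12[N:11]=[CH:3][C@@H:5]([N:10]=[N:9]1)[C@H:6](C(F)(F)C(F)(F)F)[CH2:2]2`. The step drawn here, read from left to right, is a Diels-Alder reaction of an azine with an alkene. Two bonds form, C1-C2 and C5-C6. In the drawn product, C2-C6 drops to a single bond, N9-N10 rises to a double bond and N11-C3 rises to a double bond. The methyl group stays on C1, and the perfluoroethyl group stays on C6.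

The forecaster reasoned that the ring would act as the acceptor. It reasoned that the perfluoroethyl group would pull electron density out of the alkene and make it a poor donor. The forecaster concluded that the match would be weak and that this would push the barrier up. It thought that disrupting the ring should add to the cost. The forecaster mistook C1 for the most electrophilic ring carbon, which in this triazine is C3, the CH next to N11. It reasoned that the fluorinated chain would draw density from C6 and leave C2 as the better donor end, which is probably mistaken, as such a chain usually makes the far carbon, C2, the electron-poor end. The perfluoroethyl group should also weigh on the C5-C6 contact. So, on the forecaster's premises, C1-C2 should change before C5-C6 along the path. The transition state should be central, with both forming bonds partly made. The forecaster expected one stage, with one rise in energy and one descent.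

Now to the path. Throughout what comes next, unless the sentence names something else, read every energy as electronic energy at B3LYP-D3(BJ)/def2-SVP in the gas phase and every barrier as measured from the complex of the two partners. For the bonds, by bond order is meant the Wiberg bond order in the IAO basis, by charge the IAO charge. The atoms to watch are C1 and C2 on one side and C5 and C6 on the other. The point at 4% of the stretch of the path in which the bonds change has an electronic energy at B3LYP-D3(BJ)/def2-SVP in the gas phase of 10.3 kcal/mol above the complex of the two partners, with 2.58 Å for C1-C2 (bond order 0.06), 2.62 Å for C5-C6 (0.06). Then look again at C1-C2 and C5-C6. The point at 54% of that stretch has an energy of 21.7 kcal/mol, with 2.11 Å for C1-C2 (bond order 0.40), 2.13 Å for C5-C6 (0.40).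

How high is the climb? The calculation gives a 24.0 kcal/mol barrier above the complex of the two partners, in electronic energy at ωB97M-V/def2-TZVP//B3LYP-D3(BJ)/def2-SVP in the gas phase. Beside it stands a 21.7 kcal/mol barrier above the complex of the two partners, in electronic energy at B3LYP-D3(BJ)/def2-SVP in the gas phase. The blind forecast of 29.0 kcal/mol for the barrier in electronic energy above the complex of the two partners at B3LYP-D3(BJ)/def2-SVP in the gas phase turned out 7.3 kcal/mol too high.

Where does the transition state lie? The blind forecast that the transition state would be central holds: the two forming bonds have made 42% of their change in bond order at the transition state, on average: by that measure (under 40% early, over 60% late) it is central; where it lies on the way, in per cent of the stretch, is another measure. Do C1-C2 and C5-C6 change one after the other? The blind forecast that C1-C2 would change before C5-C6 along the path does not hold: along the path C1-C2 and C5-C6 change together. As for the shape of the path, the forecast that the path would run in one stage holds: the path has a single stage.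

The point at 54% of the stretch of the path in which the bonds change is not the path's end: its energy stands 31.9 kcal/mol above the minimum at the product end of the path. Overall the step has a reaction energy that comes to -10.2 kcal/mol between the minima at the two ends of the path, in electronic energy at B3LYP-D3(BJ)/def2-SVP in the gas phase.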